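`Br[C:7]#[N+:5][O-:2].[CH2:8]=[O:9]>>Br[C:7]1=[N:5][O:2][CH2:8][O:9]1`

`Br[C:7]#[N+:5][O-:2].FC(F)(F)[CH:8]=[O:9]>>FC(F)(F)[C@H:8]1[O:2][N:5]=[C:7](Br)[O:9]1`

The two reactions shown share their class: either one, taken from left to right as drawn, is a 1,3-dipolar cycloaddition of a nitrile oxide to a carbonyl group.

The hydrogen member and the trifluoromethyl member share one left-hand partner: the nitrile oxide with a bromine atom on C7 and a triple bond C7-N5, where N5 bears a positive formal charge and the attached O2 a negative one. Beside it stands a carbonyl compound with the double bond O9-C8. The right-hand side of each reaction is one molecule, a five-membered ring running through C7, N5, O2, C8 and O9, with no formal charges. This ring has two bonds that the left-hand side has not: C7-O9 and O2-C8. No pair of bonded atoms is parted outright. C7-N5 is triple on the left-hand side and double on the right-hand side; O9-C8 is double on the left-hand side and single on the right-hand side. The one changed group stands on C8. In the hydrogen member, C8 bears two hydrogen atoms on each side of the reaction; in the trifluoromethyl member, it bears one hydrogen atom and the trifluoromethyl group on each side. The varied group thus sits directly on an atom whose bonds change, and in the ring that atom lies between O2 and O9.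

Reactants and products keep the structures optimised at B3LYP-D3(BJ)/def2-SVP, at whichever level their energy is computed; a difference of 1.0 kcal/mol or less is too close to call; above that, the lower reaction energy is the more negative or less positive one; neither the kind of energy nor the medium changes: each number is an electronic reaction energy in the gas phase; a reaction energy is, for both members, the difference between the separate, relaxed molecules of the two sides, left-hand side subtracted from right-hand side.

At B3LYP-D3(BJ)/def2-SVP the hydrogen member shows a reaction energy of -38.9 kcal/mol, the trifluoromethyl member one of -40.1 kcal/mol; the difference comes to 1.2 kcal/mol, and the lower value belongs to the trifluoromethyl member.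

The hydrogen member has a reaction energy of -47.5 kcal/mol at ωB97M-V/def2-TZVP, the trifluoromethyl member one of -48.3 kcal/mol: a difference of 0.8 kcal/mol, too close to call.

The difference, the trifluoromethyl member's reaction energy less the hydrogen member's, is itself a reaction energy: that of a formal exchange, the trifluoromethyl member's reaction run forwards and the hydrogen member's run backwards.

The shifts from B3LYP-D3(BJ)/def2-SVP to ωB97M-V/def2-TZVP are -8.6 kcal/mol (the hydrogen member) and -8.2 kcal/mol (the trifluoromethyl member); that takes the difference from -1.2 kcal/mol to -0.8 kcal/mol: a change of 0.4 kcal/mol.

In this class, where 42 pairs of 42 reactions are counted, one reaction energy shifts by 7.8 kcal/mol and a pair's difference by 1.2 kcal/mol (median sizes); in eight pairs out of ten the difference changes by 1.5 kcal/mol at most; for the 40 pairs that can be ranked at B3LYP-D3(BJ)/def2-SVP, the ranking at ωB97M-V/def2-TZVP is the same in 39, reversed in none and too close to call in 1; this pair was itself counted.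

If a further pair from the class is to be judged, take the difference at ωB97M-V/def2-TZVP to be its value at B3LYP-D3(BJ)/def2-SVP: within 1.5 kcal/mol of that value eight times out of ten; in 39 of the 40 ranked pairs the lower member stays the same; single reaction energies are shifted at least twice as much, 7.8 kcal/mol against 1.2 kcal/mol in the median; the counts compare one setting with the other and give no verdict on either level.

Carried over unchanged, this pair's difference would be off by 0.4 kcal/mol, within the 1.5 kcal/mol allowed; at B3LYP-D3(BJ)/def2-SVP the lower reaction energy belongs to the trifluoromethyl member; at ωB97M-V/def2-TZVP the call is too close.

How often such an estimate holds was counted on some computed cases of the class; for further cases it may hold less often.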